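Let us draw the two partners side by side: `COC(=O)[N:4]=[N+:5]=[N-:6]` and `C[C:8](C1CC1)=[CH2:1]`. On the azide, N4 carries the ester group, N5 stands in the middle of the chain, and N6 is the bare terminal nitrogen. On the alkene, C8 bears a methyl group and a cyclopropyl group, while C1 is a methylene end with nothing on it but hydrogens. So each partner has one substituted end and one unsubstituted end, and there are two ways to lay the one across the other.

We write the fork down. The substituted carbon at substituted nitrogen path joins N4 to C8 and N6 to C1: `COC(=O)[N:4]=[N+:5]=[N-:6].C[C:8](C1CC1)=[CH2:1]>>COC(=O)[N:4]1[N:5]=[N:6][CH2:1][C@:8]1(C)C1CC1`. The substituted carbon at terminal nitrogen path swaps the pairing, joining N4 to C1 and N6 to C8: `COC(=O)[N:4]=[N+:5]=[N-:6].C[C:8](C1CC1)=[CH2:1]>>COC(=O)[N:4]1[N:5]=[N:6][C@@:8](C)(C2CC2)[CH2:1]1`. Two bonds form on each path, and each product holds a five-membered ring. On both paths C8-C1 drops to a single bond, and N4-N5 drops to a single bond as well. The three nitrogens stay in a row in both products, with the ester group still on N4 and the methyl and cyclopropyl groups still on C8.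

What would one expect from the structures alone? The forecaster reasoned that the ester group would make the azide the electron-poor partner. The forecaster reasoned that the alkene's occupied orbital would meet the azide's empty orbital, with the largest lobes expected on C1 and on N6. The forecaster expected that N6 would pair with C1 and N4 with C8. The forecaster pictured positive character growing on C8 as C1 bonded to N6. The forecaster argued that the methyl and cyclopropyl groups would stabilise that character. The forecaster argued that the opposite pairing would put the charge on C1, where neither group could assist. The forecaster judged that the ester group next to C8 would reduce this preference but not overturn it. The forecaster expected that the substituted carbon at substituted nitrogen path would have the lower barrier, and it guessed a size for the gap.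

Unless something else is named, barriers are counted from the separated molecules and given in electronic energy, in the gas phase, at ωB97M-V/def2-TZVP//B3LYP-D3(BJ)/def2-SVP. As to the two barriers, the blind forecast that the substituted carbon at substituted nitrogen path would have the lower barrier holds: the barrier in electronic energy above the separated molecules at ωB97M-V/def2-TZVP//B3LYP-D3(BJ)/def2-SVP in the gas phase on the substituted carbon at terminal nitrogen path, 21.9 kcal/mol, is higher than that on the substituted carbon at substituted nitrogen path, 18.7 kcal/mol. The blind forecast of 2.5 kcal/mol for the gap by which the substituted carbon at substituted nitrogen path would lie below the other, both barriers taken in electronic energy above the separated molecules at ωB97M-V/def2-TZVP//B3LYP-D3(BJ)/def2-SVP in the gas phase, came out 0.7 kcal/mol too small, which counts as a hit.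

Written as a difference, the barrier in electronic energy above the separated molecules at ωB97M-V/def2-TZVP//B3LYP-D3(BJ)/def2-SVP in the gas phase of the substituted carbon at terminal nitrogen path lies 3.2 kcal/mol above that of the substituted carbon at substituted nitrogen path. In the calculation, the substituted carbon at substituted nitrogen path is favoured over the substituted carbon at terminal nitrogen path, of the paths computed.

Now we ask what the two saddle points look like. Both have the reacting atoms in a ring of five atoms. We measure the two forming bonds on each saddle point in turn. N4-C8 at the transition state of the substituted carbon at substituted nitrogen path, 2.26 Å, is longer than N6-C1, 2.13 Å. The swapped pairing comes next: N4-C1 at the transition state of the substituted carbon at terminal nitrogen path, 2.16 Å, and N6-C8, 2.17 Å, are about the same.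

Lengths are one reading of a saddle point. By bond order is meant the Wiberg bond order in the IAO basis, at B3LYP-D3(BJ)/def2-SVP. With that on the board, we set the two saddle points side by side: the mean share of their change in bond order that the two forming bonds have made at the transition state of the substituted carbon at substituted nitrogen path, 31%, and that at the transition state of the substituted carbon at terminal nitrogen path, 33%, are about the same. The balance between the two forming bonds has its own number, and the synchronicity at the transition state of the substituted carbon at substituted nitrogen path, 0.80, is smaller than that at the transition state of the substituted carbon at terminal nitrogen path, 0.96. On the position along the path, the transition state is early in both paths.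

At the product end, the reaction energy in electronic energy between the separate, relaxed molecules of the two sides at ωB97M-V/def2-TZVP//B3LYP-D3(BJ)/def2-SVP in the gas phase on the substituted carbon at substituted nitrogen path, -32.1 kcal/mol, and that on the substituted carbon at terminal nitrogen path, -33.0 kcal/mol, are about the same. One line remains for the board: the barrier in electronic energy above the separated molecules at B3LYP-D3(BJ)/def2-SVP in the gas phase on the substituted carbon at substituted nitrogen path, 11.0 kcal/mol, is lower than that on the substituted carbon at terminal nitrogen path, 14.4 kcal/mol.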